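The bonds to make and to undo can be read by their labels from `C[C:3](C)=[N+:7]=[N-:6].C[C:5](C)=[CH2:9]>>C[C:3]1(C)[N:7]=[N:6][CH2:9][C:5]1(C)C`. Two bonds form: C3-C5 and N6-C9. C3-N7 drops to a single bond, and C5-C9 drops to a single bond. No drawn bond breaks outright. Between N7 and N6 the drawing shows a double bond on each side of the arrow.

As drawn, from left to right, this step is a 1,3-dipolar cycloaddition of a diazo compound to an alkene.

Now the partners, as they stand on the page. The diazo compound `C[C:3](C)=[N+:7]=[N-:6]` is a chain of three reacting atoms, C3, N7 and N6, with a formal positive charge on N7 and a formal negative charge on N6. C3 carries two methyl groups and no hydrogen. N6 is the open end of the chain, bonded to N7 and to nothing else. The alkene `[CH2:9]=[C:5](C)C` has its double bond between C5 and C9. C5 carries two methyl groups and no hydrogen, and C9 is a methylene end with two hydrogens.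

The drawn product `C[C:5]1(C)[CH2:9][N:6]=[N:7][C:3]1(C)C` pairs the atoms in one particular way: the carbon with two methyl groups from the diazo compound joins the carbon with two methyl groups from the alkene, and the open nitrogen end joins the methylene end. The product has a ring of five atoms, running C3, N7, N6, C9, C5 and back to C3, and it has no formal charges. Its four methyl groups sit on two neighbouring ring carbons, C3 and C5. C9 is still a methylene, now standing between C5 and N6, and N7 and N6 make up the double bond of the ring.

Counting neighbours atom by atom helps at the bench drawing board. C3 starts with three neighbours, two methyl carbons and N7, and ends with four. C5 also goes from three neighbours to four. C9 starts with C5 and two hydrogens and gains N6. N6 starts with N7 alone and gains C9. N7 keeps the same two neighbours, C3 and N6.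

At the saddle point the reacting atoms form a ring of five atoms. A path followed from that point runs down to both ends, and the question is how far C3-C5 and N6-C9 have come there.

Energies are electronic, at B3LYP-D3(BJ)/def2-SVP in the gas phase, counted from the complex of the two partners; how far a bond has come means the share made of its change in Wiberg bond order between the path's two ends. The step has a barrier of 19.7 kcal/mol and a reaction energy of -25.9 kcal/mol. At the saddle point C3-C5 measures 2.36 Å (bond order 0.33) and N6-C9 measures 2.17 Å (bond order 0.35). The 657 steps of its class, computed alike, have a median of 34% for how far the two forming bonds have come at the saddle point, and eight of ten lie between 27% and 39%; here it is 35% on the mean: this step lies inside that span. Of these steps the half with a reaction energy of -23.3 kcal/mol or under has its saddle points at a median of 32%, the other half at 37%: in this class the bonds have come less far at the saddle points of the more downhill steps; this step is of the more downhill half. Taken class by class, 87 classes computed alike: the classes' saddle points lie at a median of 27% in the third with the most downhill median reaction energies (-107.9 kcal/mol to -31.5 kcal/mol), 39% in the middle third, 51% in the third at the uphill end (-9.5 kcal/mol to +39.7 kcal/mol); this step's class, at -23.3 kcal/mol, belongs to the middle third; for related steps textbooks know this direction, the more downhill the earlier the saddle point, as the Hammond postulate. In this step's class the bonds have come within 7 points of the class's median in eight of ten or more of the steps: so much to allow for on a next step of the class; less far the more downhill that next step is. On the same geometries the more reliable ωB97M-V/def2-TZVP gives this step a reaction energy of -35.1 kcal/mol. At ωB97M-V/def2-TZVP the median reaction energy for this step's class would be about -31 kcal/mol in place of -23.3 kcal/mol.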